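`FC(F)(F)[C:5](=[CH2:6])[N-:8][N+:4]#[C:9]c1cccnc1`

How close must C9 and C6 come at the saddle point of the step below, and what does reaching it cost?

The step as drawn is `FC(F)(F)[C:5](=[CH2:6])[N-:8][N+:4]#[C:9]c1cccnc1>>FC(F)(F)[C:5]1=[N:8][N:4]=[C:9](c2cccnc2)[CH2:6]1`. As drawn, from left to right, this step is a 1,5-electrocyclisation of an N-vinyl nitrile imine.

On the left stands an open chain. C6 is the methylene end of the double bond to C5, and C5 also carries the trifluoromethyl group and N8. N8 bears the formal negative charge and N4 the formal positive charge, and N4 is triply bonded to C9. On the right stands a five-membered ring. One bond forms, C9-C6, and no bond breaks. The remaining changes lie along the chain: C5-C6 drops to a single bond, N8-C5 rises to a double bond, and C9-N4 goes from triple to double. The pyridine ring stands directly on C9, one of the two atoms that meet. The trifluoromethyl group stands on C5, next to the other, C6.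

What separates the two meeting atoms at the saddle point? The optimised structure has a C9-C6 distance of 2.37 Å at the transition state, set against a C9-C6 distance of 1.51 Å at the product end of the path. Bond orders are Wiberg bond orders in the IAO basis and charges are IAO charges, at B3LYP-D3(BJ)/def2-SVP. How far has the new bond come, and how far have its neighbours moved? The new bond stands at a bond order of 0.34 for C9-C6 at the transition state, and C9-C6 has covered 29% of the way to its product bond order. Along the chain, the same structure shows a bond order of 1.34 for N8-C5, a bond order of 1.98 for C9-N4 and a bond order of 1.52 for C5-C6.

Does either meeting atom take up charge on the way there? The calculation places C9 with a charge of 0.07 e at the reactant end of the path and C6 with a charge of -0.35 e. The saddle point has C9 with a charge of 0.06 e at the transition state and C6 with a charge of -0.36 e.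

Where on the path does this structure lie? This is an early transition state. The path has a single stage.

The cost remains. What follows is electronic energy at ωB97X-D/def2-TZVP on geometries from B3LYP-D3(BJ)/def2-SVP in the gas phase, with each barrier counted from the minimum at the reactant end of the path, wherever nothing else is named. The climb from the open chain comes out as a barrier of 17.8 kcal/mol at ωB97X-D/def2-TZVP//B3LYP-D3(BJ)/def2-SVP in the gas phase, in electronic energy, above the minimum at the reactant end of the path. The step ends at the ring with a -44.7 kcal/mol reaction energy at ωB97X-D/def2-TZVP//B3LYP-D3(BJ)/def2-SVP in the gas phase, in electronic energy, between the minima at the two ends of the path.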